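The isopropyl member: `CC(C)/[CH:5]=[S+:8]/[O-:6].FC(F)(F)[C:3]#[CH:9]>>CC(C)[C@H:5]1[S:8][O:6][CH:9]=[C:3]1C(F)(F)F`

The 4-bromophenyl member: `Brc1ccc(/[CH:5]=[S+:8]/[O-:6])cc1.FC(F)(F)[C:3]#[CH:9]>>FC(F)(F)[C:3]1=[CH:9][O:6][S:8][C@@H:5]1c1ccc(Br)cc1`

The two reactions shown share their class: either one, taken from left to right as drawn, is a 1,3-dipolar cycloaddition of a sulfine (a thiocarbonyl oxide) to an alkyne.

Same in both: the alkyne `[CH:9]#[C:3]C(F)(F)F` on the left-hand side, with the trifluoromethyl group on C3 and a hydrogen on C9, and the same set of reacting atoms, C5, S8, O6, C3 and C9. The other left-hand molecule is a sulfine each time: C5 is doubly bonded to S8, and S8 is bonded to O6, with a formal positive charge on S8 and a formal negative charge on O6. For the isopropyl member this is `CC(C)/C=[S+]/[O-]`, for the 4-bromophenyl member `[O-]/[S+]=C/c1ccc(Br)cc1`.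

The right-hand side of each reaction is one molecule, a five-membered ring of C5, S8, O6, C9 and C3: `CC(C)[C@H:5]1[S:8][O:6][CH:9]=[C:3]1C(F)(F)F` for the isopropyl member, `FC(F)(F)[C:3]1=[CH:9][O:6][S:8][C@@H:5]1c1ccc(Br)cc1` for the 4-bromophenyl member. The formal charges are gone there. New on the right in both members: C5-C3 and O6-C9, two new bonds. As drawn, no connection between the reacting atoms is lost outright. C5-S8 drops to a single bond. C3-C9 goes from triple to double, and it is the one multiple bond in the ring.

The changed group sits directly on C5, an atom whose bonds change: isopropyl in one member, 4-bromophenyl in the other. On the left, C5 also carries a hydrogen and S8. On the right, C5 is the ring carbon between S8 and C3, and it carries that group and the hydrogen.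

Which member has the lower, that is the more negative, reaction energy is said only for differences above 1.0 kcal/mol; either member's reaction energy is a difference between the separate, relaxed molecules of the two sides: right-hand side less left-hand side; the reaction energies compared come from the single level B3LYP-D3(BJ)/def2-SVP, for the gas phase; the four numbers rest on the structures optimised at B3LYP-D3(BJ)/def2-SVP, on which the harmonic frequencies are computed at the same level; in the free energies the temperature is 298.15 K and each molecule is an ideal gas at 1 atm; where two molecules become one, the free motion of two is traded for vibration in one, and the entropy so lost puts the reaction energy in free energy above the electronic one.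

In electronic energy the isopropyl member shows a reaction energy of -75.5 kcal/mol, the 4-bromophenyl member one of -70.1 kcal/mol: a difference of 5.4 kcal/mol, and the isopropyl member lies lower.

The isopropyl member has a reaction energy of -57.7 kcal/mol in free energy, the 4-bromophenyl member one of -53.1 kcal/mol, so that the isopropyl member lies 4.6 kcal/mol lower.

Run the 4-bromophenyl member's reaction forwards and the isopropyl member's backwards, on paper: the energy of that exchange is the 4-bromophenyl member's reaction energy less the isopropyl member's.

The shifts from electronic energy to free energy are +17.8 kcal/mol (the isopropyl member) and +17.0 kcal/mol (the 4-bromophenyl member); the difference between the two changes by 0.8 kcal/mol, from +5.4 kcal/mol to +4.6 kcal/mol.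

From 461 reactions of this class 566 pairs were formed and counted: a pair's difference changes by a median of 0.6 kcal/mol, against 17.2 kcal/mol for a reaction energy alone, both as sizes; in eight pairs out of ten the change is 1.0 kcal/mol or less; 435 pairs can be ranked in electronic energy, and in free energy the ranking is unchanged in 403, reversed in none and lost, as too close, in 32; this pair is part of that count.

For a pair of the class that was not counted, the difference in free energy can be put equal to the one in electronic energy, a rule that is off by 1.0 kcal/mol or less eight times out of ten; in 403 of the 435 ranked pairs the lower member stays the same; for a single reaction energy the median shift is 17.2 kcal/mol, two times the difference's 0.6 kcal/mol or more; the counts compare one setting with the other and give no verdict on the harmonic treatment.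

This pair: a change of 0.8 kcal/mol in the difference, within the 1.0 kcal/mol that covers eight pairs in ten; the ranking is the same both times: the isopropyl member lies lower in electronic energy and in free energy.

How often such an estimate holds was counted on some computed cases of the class; for further cases it may hold less often.

The def2-SVP basis is too small for the bonds of oxidised sulfur. The electronic reaction energies are better taken from ωB97M-V/def2-TZVP, which on the same geometries gives -61.2 kcal/mol for the isopropyl member and -59.5 kcal/mol for the 4-bromophenyl member. In free energy, by the same corrections as above, they become -43.4 kcal/mol for the isopropyl member and -42.5 kcal/mol for the 4-bromophenyl member, so there the two reaction energies are too close to rank.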